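We have three drawn bond changes to put on the board in `CC(=O)OC[C@:4]1([N+:6](=[O:2])[O-:9])CCCC[CH2:7]1>>CC(=O)OC[C:4]1=[CH:7]CCCC1.[N:6](=[O:2])[OH:9]`: H7-O9 forms, H7-C7 breaks and C4-N6 breaks. The ring of the reactant is six-membered. C4 carries the nitro group through N6 and also a methylene arm that ends in the ester group. C7 is the ring neighbour of C4 and holds H7, and O9 is an oxygen of the nitro group. C4 gives up N6 and C7 gives up H7, so C7-C4 rises to a double bond in the ring. The step drawn here, read from left to right, is a five-centre loss of nitrous acid from a nitroalkane.

Now for our question today. One saddle point lies between these two ends, and we can quote its height in several ways. How high is it in bare electronic energy? Where does that number go as we pass to other kinds of energy? And where do we start counting? We fix our convention before writing anything down: unless something else is named, an energy here is an electronic energy at ωB97M-V/def2-TZVP on geometries from B3LYP-D3(BJ)/def2-SVP in the gas phase and a barrier is counted from the reactant at its lowest located minimum.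

In the calculation, the saddle point of this step stands at a barrier that comes to 48.2 kcal/mol in electronic energy above the reactant at its lowest located minimum at ωB97M-V/def2-TZVP//B3LYP-D3(BJ)/def2-SVP in the gas phase. Now we move along the kinds of energy. Zero-point energy is the vibrational energy that a molecule keeps even in its lowest state. With that term on the board, we write a barrier that comes to 43.0 kcal/mol in electronic energy with zero-point energy above the reactant at its lowest located minimum at ωB97M-V/def2-TZVP//B3LYP-D3(BJ)/def2-SVP in the gas phase. Next in line is the enthalpy, with a barrier that comes to 43.4 kcal/mol in enthalpy above the reactant at its lowest located minimum at ωB97M-V/def2-TZVP//B3LYP-D3(BJ)/def2-SVP in the gas phase. Then comes free energy in its harmonic form, and the computed entry is a barrier that comes to 41.4 kcal/mol in free energy (harmonic, 1 atm) above the reactant at its lowest located minimum at ωB97M-V/def2-TZVP//B3LYP-D3(BJ)/def2-SVP in the gas phase. Treating the low modes after Grimme, we put down a barrier that comes to 42.0 kcal/mol in free energy (low modes after Grimme, 1 atm) above the reactant at its lowest located minimum at ωB97M-V/def2-TZVP//B3LYP-D3(BJ)/def2-SVP in the gas phase.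

What about the standard state? For the harmonic treatment, the board carries a barrier that comes to 41.4 kcal/mol in free energy (harmonic, 1 M) above the reactant at its lowest located minimum at ωB97M-V/def2-TZVP//B3LYP-D3(BJ)/def2-SVP in the gas phase. For the low modes after Grimme, the entry is a barrier that comes to 42.0 kcal/mol in free energy (low modes after Grimme, 1 M) above the reactant at its lowest located minimum at ωB97M-V/def2-TZVP//B3LYP-D3(BJ)/def2-SVP in the gas phase.

Every one of these entries starts from the reactant at its lowest located minimum. Which other starting point does the path offer? The path has a minimum of its own at its reactant end. Counted from there, the calculation shows a barrier that comes to 46.5 kcal/mol in electronic energy above the minimum at the reactant end of the path at ωB97M-V/def2-TZVP//B3LYP-D3(BJ)/def2-SVP in the gas phase.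

Where does the step lead? The step shows a reaction energy that comes to 17.1 kcal/mol in electronic energy between the minima at the two ends of the path at B3LYP-D3(BJ)/def2-SVP in the gas phase. The same step carries a reaction energy that comes to 13.8 kcal/mol in electronic energy between the minima at the two ends of the path at ωB97M-V/def2-TZVP//B3LYP-D3(BJ)/def2-SVP in the gas phase.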